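I start with the drawing and read it atom by atom. The step is `COC(=O)[C:7]#[N+:9][N-:5]C.CC[C:2]#[CH:8]>>CC[c:2]1[c:7](C(=O)OC)[n:9][n:5](C)[cH:8]1`. I begin with the left partner. C7 carries the ester group. C7 is triple-bonded to N9. N9 has the formal positive charge. N5 is bonded to N9, has the formal negative charge and carries a methyl group. So the reacting chain in this partner runs C7, N9, N5, with the ester group at one end and the methyl group at the other. Now the second partner. C2 and C8 share the triple bond. C2 carries an ethyl group. C8 carries one hydrogen. This partner has a substituted end and a bare end.

As drawn, from left to right, this step is a 1,3-dipolar cycloaddition of a nitrile imine to an alkyne.

Now I read the right side. The ring has five atoms: C2, C7, N9, N5 and C8. The ethyl group stays on C2, the ester group stays on C7, the methyl group stays on N5, and C8 keeps its hydrogen. Two bonds form: C7-C2 and N5-C8. So the carbon with the ester group ends up joined to the carbon with the ethyl group, and the nitrogen with the methyl group ends up joined to the carbon with the hydrogen.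

That is what the drawing tells me. Now I need numbers, and I fix their meaning. For the energies, what follows is electronic energy at B3LYP-D3(BJ)/def2-SVP in the gas phase, with each barrier counted from the complex of the two partners, wherever nothing else is named. For the bonds, by bond order is meant the Wiberg bond order in the IAO basis, by charge the IAO charge.

I follow the path from the left side to the right. The path has a single stage. Where does the transition state lie? The transition state is reached at 22% of the stretch of the path in which the bonds change. How high is that point? In the calculation, the climb to it comes out as an 11.1 kcal/mol barrier at B3LYP-D3(BJ)/def2-SVP in the gas phase, in electronic energy, above the complex of the two partners. Beside that stands a 13.0 kcal/mol barrier at ωB97M-V/def2-TZVP//B3LYP-D3(BJ)/def2-SVP in the gas phase, in electronic energy, above the complex of the two partners. How far have the two forming bonds come there? Early or late is judged here by the bond orders: on average the two forming bonds have come 16% of their way at the transition state (early under 40%, late over 60%), which makes it early; the place on the way, in per cent of the stretch, is a second measure.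

Now I read C7-C2 and N5-C8 directly. 25% of the way along the stretch of the path in which the bonds change, the electronic energy at B3LYP-D3(BJ)/def2-SVP in the gas phase lies 11.0 kcal/mol above the complex of the two partners; C7-C2 measures 2.29 Å (bond order 0.26), N5-C8 measures 2.40 Å (0.21).

I stay on C7-C2 and N5-C8. 75% of the way along that stretch, the energy lies at -43.2 kcal/mol; C7-C2 measures 1.61 Å (bond order 1.03), N5-C8 measures 1.81 Å (0.89).

The path goes on beyond the point at 75% of that stretch: the energy there is still 63.8 kcal/mol above the minimum at the product end of the path. The calculation gives a reaction energy of -107.0 kcal/mol at B3LYP-D3(BJ)/def2-SVP in the gas phase, in electronic energy, between the minima at the two ends of the path.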